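The hydrogen member: `[CH:6]#[N+:3][CH2-:2].C[C:1]([N+](=O)[O-])=[CH2:9]>>C[C@:1]1([N+](=O)[O-])[CH2:2][N:3]=[CH:6][CH2:9]1`

The ethyl member: `CC[C:6]#[N+:3][CH2-:2].C[C:1]([N+](=O)[O-])=[CH2:9]>>CC[C:6]1=[N:3][CH2:2][C@:1](C)([N+](=O)[O-])[CH2:9]1`

The pair shown is made of two reactions of a single class: each time, from left to right as drawn, a 1,3-dipolar cycloaddition of a nitrile ylide to an alkene.

Both reactions start from one alkene: C1 carries a methyl group and a nitro group and is double-bonded to the methylene carbon C9. Each reaction has two molecules on the left-hand side, that alkene and a nitrile ylide, and one molecule on the right-hand side. In the ylide, C6 is triple-bonded to N3, which bears a positive charge, and N3 is joined to C2, a methylene end with a negative charge. The right-hand side is a five-membered ring of C1, C2, N3, C6 and C9. For both members, two bonds form: C6-C9 and C2-C1. C9-C1 drops to a single bond. The carbon-nitrogen triple bond of the ylide is a double bond in the ring, and the formal charges on N3 and C2 are gone. No bond breaks outright. The one group that changes is the group on C6: the hydrogen member has a hydrogen there, the ethyl member an ethyl group. It sits directly on an atom whose bonds change, on both sides: on the ylide carbon at the left, and on the ring carbon double-bonded to N3 at the right.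

Structures are not part of the comparison: reactants and products are those of B3LYP-D3(BJ)/def2-SVP, and so are the harmonic frequencies; a reaction energy is, for both members, the difference between the separate, relaxed molecules of the two sides, left-hand side subtracted from right-hand side; reaction energies are ranked with their signs, the more negative being the lower, and not ranked at 1.0 kcal/mol or less apart; the four reaction energies are computed at B3LYP-D3(BJ)/def2-SVP for the gas phase; in the free energies the temperature is 298.15 K and each molecule is an ideal gas at 1 atm; two molecules end as one in both reactions: translation and rotation are given up for vibration, a loss of entropy that the free energy counts and the electronic energy does not.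

Taken in electronic energy, the reaction energy is -71.1 kcal/mol in the hydrogen member's case and -73.2 kcal/mol in the ethyl member's: a difference of 2.1 kcal/mol, and the ethyl member lies lower.

In free energy the hydrogen member shows a reaction energy of -52.0 kcal/mol, the ethyl member one of -54.6 kcal/mol; the two differ by 2.6 kcal/mol, with the ethyl member the lower.

On paper, the ethyl member's reaction forwards and the hydrogen member's backwards add up to an exchange, whose energy is the ethyl member's reaction energy less the hydrogen member's.

The step from electronic energy to free energy changes the reaction energy of the hydrogen member by +19.1 kcal/mol and that of the ethyl member by +18.6 kcal/mol: the difference goes from -2.1 kcal/mol to -2.6 kcal/mol, a change of 0.5 kcal/mol.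

For 328 counted pairs from 315 reactions of the class, this change of the kind of energy shifts a reaction energy by 19.5 kcal/mol and the difference within a pair by 0.5 kcal/mol, median sizes; in eight pairs out of ten the difference changes by at most 0.9 kcal/mol; ranking is possible in electronic energy for 225 pairs: in free energy the ranking comes out the same in 198, opposite in none, too close to call in 27; this pair is one of the pairs counted for the class.

For a pair of the class that was not counted, no correction is applied: the difference in electronic energy is taken over in free energy, and eight times out of ten that misses by 0.9 kcal/mol or less; the ranking is kept in 198 of 225 ranked pairs; single reaction energies are shifted at least twice as much, 19.5 kcal/mol against 0.5 kcal/mol in the median; the accuracy of the harmonic treatment is not what these counts test.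

Carried over unchanged, this pair's difference would be off by 0.5 kcal/mol, within the 0.9 kcal/mol allowed; the ranking is the same both times: the ethyl member lies lower in electronic energy and in free energy.

How often such an estimate holds was counted on some computed cases of the class; for further cases it may hold less often.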